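The ring in which the bonds change in `CC/[CH:7]=[N+:9](/C)[O-:4].FC(F)(F)[N:5]=[CH2:1]>>CC[C@@H:7]1[N:9](C)[O:4][N:5](C(F)(F)F)[CH2:1]1` has five atoms at the saddle point: C7, N9, O4, N5 and C1. Two bonds form. C7, which bears the ethyl group, joins C1, the methylene end of the partner, and O4 joins N5, which bears the trifluoromethyl group. C7-N9 drops to a single bond, and C1-N5 drops to a single bond as well. N9 carries a positive formal charge and O4 a negative one on the left; both are neutral in the product. The transition state of this step is endo. The step drawn here, read from left to right, is a 1,3-dipolar cycloaddition of a nitrone to an imine. This way round is one of two ways in which these two partners could add; calculation alone does not settle which way such partners take in an experiment.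

The saddle point and the minima on both sides were optimised at B3LYP-D3(BJ)/def2-SVP in the gas phase, and each other level named below is a single point on those structures. What does each of those levels do to the barrier, and how high is the barrier at each of them? Energies are given in electronic energy at B3LYP-D3(BJ)/def2-SVP in the gas phase and a barrier is counted from the separated molecules, unless something else is named.

The dispersion term comes up for examination at the outset: at B3LYP-D3(BJ)/def2-SVP, in electronic energy, the D3(BJ) dispersion term lowers the barrier, counted from the separated molecules, by 6.8 kcal/mol. Next comes a level that differs in its basis set alone: in electronic energy in the gas phase, the change from B3LYP-D3(BJ)/def2-SVP to B3LYP-D3(BJ)/6-31G(d)//B3LYP-D3(BJ)/def2-SVP moves the barrier, counted from the separated molecules, by 0.2 kcal/mol: the two values count as about the same. The following level differs in functional and in basis set: in electronic energy in the gas phase, the change from B3LYP-D3(BJ)/def2-SVP to PBE0-D3(BJ)/def2-TZVP//B3LYP-D3(BJ)/def2-SVP raises the barrier, counted from the separated molecules, by 3.5 kcal/mol. Two levels remain, which share one functional and carry different basis sets. For the first of these, in electronic energy in the gas phase, the change from B3LYP-D3(BJ)/def2-SVP to ωB97X-D/6-311+G(d,p)//B3LYP-D3(BJ)/def2-SVP raises the barrier, counted from the separated molecules, by 5.4 kcal/mol. For the second, in electronic energy in the gas phase, the change from B3LYP-D3(BJ)/def2-SVP to ωB97X-D/def2-TZVP//B3LYP-D3(BJ)/def2-SVP raises the barrier, counted from the separated molecules, by 8.1 kcal/mol.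

How high, then, does the saddle point stand at each level, taken in the same order? Keeping the structures of the saddle point and of the minima on both sides as B3LYP-D3(BJ)/def2-SVP gave them, the barrier in electronic energy above the separated molecules in the gas phase is 9.4 kcal/mol at B3LYP-D3(BJ)/def2-SVP, 16.2 kcal/mol at B3LYP/def2-SVP, 9.6 kcal/mol at B3LYP-D3(BJ)/6-31G(d), 12.9 kcal/mol at PBE0-D3(BJ)/def2-TZVP, 14.8 kcal/mol at ωB97X-D/6-311+G(d,p) and 17.5 kcal/mol at ωB97X-D/def2-TZVP.

What separates the two sides of the step, the two molecules on the left and the closed ring on the right? The calculation gives a reaction energy of 1.3 kcal/mol in electronic energy between the separate, relaxed molecules of the two sides at B3LYP-D3(BJ)/def2-SVP in the gas phase. The remaining levels, in the same order, begin with a reaction energy of 8.0 kcal/mol in electronic energy between the separate, relaxed molecules of the two sides at B3LYP/def2-SVP//B3LYP-D3(BJ)/def2-SVP in the gas phase. Next stands a reaction energy of -0.1 kcal/mol in electronic energy between the separate, relaxed molecules of the two sides at B3LYP-D3(BJ)/6-31G(d)//B3LYP-D3(BJ)/def2-SVP in the gas phase. The third entry is a reaction energy of 0.8 kcal/mol in electronic energy between the separate, relaxed molecules of the two sides at PBE0-D3(BJ)/def2-TZVP//B3LYP-D3(BJ)/def2-SVP in the gas phase. The two levels that share a functional give a reaction energy of 1.8 kcal/mol in electronic energy between the separate, relaxed molecules of the two sides at ωB97X-D/6-311+G(d,p)//B3LYP-D3(BJ)/def2-SVP in the gas phase and a reaction energy of 2.9 kcal/mol in electronic energy between the separate, relaxed molecules of the two sides at ωB97X-D/def2-TZVP//B3LYP-D3(BJ)/def2-SVP in the gas phase.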